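The sulfine `C[C:6](C)=[S+:3][O-:1]` carries two methyl groups on C6, the carbon of its double bond to S3, with a formal positive charge on S3 and a formal negative charge on O1, the oxygen bonded to S3. The second reactant, `CC(=O)O[C:5]1=[CH:2]CCC1`, is a five-membered carbocycle with one double bond, C2-C5; C5 bears an acetoxy group through its ester oxygen, and C2 bears one hydrogen. The step as drawn is `C[C:6](C)=[S+:3][O-:1].CC(=O)O[C:5]1=[CH:2]CCC1>>CC(=O)O[C@:5]12CCC[C@H:2]1[C:6](C)(C)[S:3][O:1]2`. The step drawn here, read from left to right, is a 1,3-dipolar cycloaddition of a sulfine (a thiocarbonyl oxide) to an alkene. The group on the reacting carbon of the ring sits under the dipole's middle atom, and the ring that holds the reacting double bond points away from that atom. The product `CC(=O)O[C@:5]12CCC[C@H:2]1[C:6](C)(C)[S:3][O:1]2` is a bicyclic compound in which a five-membered ring of C5, C2, C6, S3 and O1 shares the C2-C5 bond with the carbocycle. Two bonds form: C6-C2 joins the carbon end of the dipole to the ring carbon with the hydrogen, and O1-C5 joins the oxygen end of the dipole to the ring carbon with the acetoxy group. C6-S3 drops to a single bond, and C2-C5 drops to a single bond. In the product, S3 is bonded to C6 and O1, and the molecule has no formal charges. C5 now has two oxygen atoms on it, O1 and the ester oxygen, and both C5 and C2 are drawn as stereocentres. By reaction energy is meant the difference between the separate, relaxed molecules of the two sides; one set of geometries, optimised at B3LYP-D3(BJ)/def2-SVP, serves both levels; electronic energies in the gas phase are used throughout. This step's reaction energy reads -32.7 kcal/mol at B3LYP/def2-SVP and -44.6 kcal/mol at B3LYP-D3(BJ)/def2-SVP; that is a shift of -11.9 kcal/mol. Within the class, over 512 counted steps, shifts run from -11.6 kcal/mol to -7.4 kcal/mol in eight cases of ten, with a median of -9.6 kcal/mol; this step, not one of those counted, lies under that span. With a further step of this class in hand, the class's rule gives its reaction energy at B3LYP-D3(BJ)/def2-SVP as the one at B3LYP/def2-SVP less 9.6 kcal/mol; the margin is 2.2 kcal/mol, as far as that span reaches from the median; the margin tells how well the one level can stand in for the other in this class, not how accurate either is. Worked on this step, -32.7 kcal/mol less 9.6 kcal/mol makes -42.3 kcal/mol; the calculation at B3LYP-D3(BJ)/def2-SVP has -44.6 kcal/mol; 2.3 kcal/mol apart, outside the margin. Oxidised sulfur needs a larger basis than def2-SVP. B3LYP-D3(BJ)/def2-SVP puts this step's reaction energy too low: on the same geometries ωB97M-V/def2-TZVP gives -39.0 kcal/mol.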